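The forecaster thought at once of a dipole adding across a carbon-carbon double bond to close a five-membered ring. As drawn, partner A is `[CH2:4]=[N+:8]=[N-:7]`, which bears C4, N7 and N8, and partner B is `[CH2:2]=[C:6](C)SC`, which bears C2 and C6. Two new bonds are needed: C4-C2 forms between the methylene carbon of partner A and the unsubstituted end of the alkene, and N7-C6 forms between the terminal nitrogen and the carbon that carries the methyl and methylthio groups.

On the barrier, the forecaster reasoned that the sulfur lone pair would feed electron density into the double bond and pile it onto C2. It reasoned that the carbon end of the dipole should itself be the nucleophilic end, so that the orbital match would be a poor one. The forecaster also thought that the two groups on C6 would get in the way of N7. Both effects were expected to push the barrier above that of the parent addition to plain ethylene.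

On the bond lengths, the forecaster argued that the best overlap should lie between the dipole carbon and C2. It expected C4-C2 to be the shorter contact at the transition state, and it expected N7-C6 to stay clearly longer. On the position of the transition state, the forecaster reasoned that turning two pi bonds into two sigma bonds should release a good deal of energy, so that the transition state would come early.

Now to the optimised saddle point, where the reacting atoms form a ring of five atoms and the path has a single stage. The vibration that carries the system over the top appears as a single imaginary frequency of 476i cm-1. The carbon-carbon contact comes first in the geometry, with C4-C2 measuring 2.20 Å at the transition state. The forecast of 2.15 Å for C4-C2 came out 0.05 Å too short, which counts as a hit. The nitrogen end of the ring shows N7-C6 measuring 2.40 Å. For this second contact, the forecast of 2.60 Å for N7-C6 came out 0.20 Å too long.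

How far have the bonds come? A word on the bookkeeping: the charges are IAO charges and the bond orders are of Wiberg's kind, in the IAO basis, at B3LYP-D3(BJ)/def2-SVP. By that count C4-C2 stands at 37% of its change in bond order at the transition state, and N7-C6 stands at 26% of its change in bond order. The alkene bond itself keeps a bond order of 1.55 for C2-C6. On the position along the path: the blind forecast that the transition state would be early holds: this is an early transition state.

That leaves the energies, and here energies are given in electronic energy at ωB97M-V/def2-TZVP//B3LYP-D3(BJ)/def2-SVP in the gas phase, unless something else is named, and a barrier is counted from the complex of the two partners. The ring closure comes with a reaction energy of -35.8 kcal/mol in electronic energy between the minima at the two ends of the path at ωB97M-V/def2-TZVP//B3LYP-D3(BJ)/def2-SVP in the gas phase. The climb to the saddle point is computed as a barrier of 20.8 kcal/mol in electronic energy above the complex of the two partners at ωB97M-V/def2-TZVP//B3LYP-D3(BJ)/def2-SVP in the gas phase. As to that height, the blind forecast of 21.0 kcal/mol for the barrier in electronic energy above the complex of the two partners at ωB97M-V/def2-TZVP//B3LYP-D3(BJ)/def2-SVP in the gas phase came out 0.2 kcal/mol too high, which counts as a hit.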